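`Cl[c:7]1o[cH:4][cH:9][cH:1]1.C/[CH:6]=[CH:5]/C#N>>C[C@@H:6]1[C@:7]2(Cl)O[C@@H:4]([CH:9]=[CH:1]2)[C@H:5]1C#N`

`CO[c:7]1o[cH:4][cH:9][cH:1]1.C/[CH:6]=[CH:5]/C#N>>CO[C@:7]12O[C@H:4]([CH:9]=[CH:1]1)[C@H:5](C#N)[C@H:6]2C`

The two reactions drawn here belong to one class: read from left to right, each is a Diels-Alder reaction.

The chloro member and the methoxy member share one partner, a trans alkene: C6 carries a methyl group, C5 carries a cyano group, and C6-C5 is the double bond. The other partner in each is a furan, a five-membered ring of four carbons and one oxygen. The oxygen sits between C7 and C4, and the carbon chain of the ring runs from C7 through C1 and C9 to C4, with double bonds at C7-C1 and C9-C4. Two bonds form, C7-C6 and C4-C5, and none breaks. C6-C5 drops to a single bond, C7-C1 drops to a single bond, C9-C4 drops to a single bond, and C1-C9 rises to a double bond.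

The one change between the members sits on C7: the chloro member has a chlorine atom there, and the methoxy member has a methoxy group, joined to the ring through its oxygen. The changed group therefore stands directly on an atom that takes on a new bond. C4, the other end of the diene, carries a hydrogen. Each product has a new six-membered carbon ring, C7, C6, C5, C4, C9 and C1, bridged between C7 and C4 by the furan oxygen. It keeps the methyl group on C6, the cyano group on C5 and the changed group on C7.

The energies in both media rest on the geometries optimised in the gas phase; electronic energy and the level B3LYP-D3(BJ)/def2-SVP apply to every barrier here; a barrier means, for both members, the height above the separated molecules; a gap is called only where it is larger than 1.0 kcal/mol. Each member's transition state is the endo one; the exo paths are not compared here.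

For the chloro member the barrier in the gas phase is 17.6 kcal/mol, for the methoxy member it is 18.7 kcal/mol: the chloro member has the lower barrier, by 1.1 kcal/mol.

In a conductor-like polarizable continuum model of toluene the calculation gives 17.9 kcal/mol for the chloro member and 19.7 kcal/mol for the methoxy member: the two lie 1.8 kcal/mol apart, and the chloro member has the lower barrier.

Between the gas phase and the conductor-like model of toluene the two barriers move by +0.3 kcal/mol (the chloro member) and +1.0 kcal/mol (the methoxy member); the gap between the two, counted as the methoxy member's barrier less the chloro member's, changes from +1.1 kcal/mol to +1.8 kcal/mol, by 0.7 kcal/mol.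

For the 3,493 pairs counted in this class, which 3,736 reactions make up, the same change of medium moves a barrier by 0.4 kcal/mol in the median and a pair's gap by 0.2 kcal/mol, sizes without sign; eight of ten gaps move by 0.5 kcal/mol or less; counted over the 2,041 pairs whose gap is called in the gas phase: the same order in the conductor-like model of toluene in 1,891, the other order in none, too close to call in 150; this pair is one of those counted.

Turning to a further pair of the class, the gap in the conductor-like model of toluene is usually found within 0.5 kcal/mol of the gap in the gas phase; the barriers themselves move at least twice as far: 0.4 kcal/mol in the median against 0.2 kcal/mol; the 0.5 kcal/mol comes from the spread of the gaps' moves and says nothing of the error of the continuum model.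

With 0.7 kcal/mol, the move of this pair's gap lies beyond the allowance of 0.5 kcal/mol; the order of the two holds, with the chloro member the lower in the gas phase as in the conductor-like model of toluene.

How often such an estimate holds was counted on some computed cases of the class; for further cases it may hold less often.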